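Start with the groups on the reacting atoms, as you see them drawn: `CO/[CH:7]=[CH:5]/COC/[CH:8]=[C:1](\C(F)(F)F)[CH:2]=[CH2:3]>>CO[C@H:7]1[CH2:3][CH:2]=[C:1](C(F)(F)F)[C@H:8]2COC[C@@H:5]21`. The step drawn here, read from left to right, is an intramolecular Diels-Alder reaction.

What sits at the reacting atoms of the one molecule on the left? Take the stretch from C8 to C3. C8 is double-bonded to C1, a single bond joins C1 to C2, and C2 is double-bonded to C3. C1 carries the trifluoromethyl group, C2 carries one hydrogen, and C3 is a methylene end. C8 carries one hydrogen and a link to the rest of the molecule. Now look at the other double bond, between C7 and C5. C7 carries a methoxy group and one hydrogen, and C5 carries one hydrogen and the other end of that same link. And what is the link? It is two methylene groups with an oxygen between them, running from C5 to C8, so the diene and the second double bond belong to one open chain. The reactant has no ring.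

Which bonds must change? Read the labels across the arrow. C3-C7 forms, and C8-C5 forms. C3-C2 drops to a single bond, C1-C8 drops to a single bond, and C7-C5 drops to a single bond. C2-C1 rises to a double bond. Two bonds form and none breaks.

What is new on the right? There is a six-membered carbocycle of C7, C3, C2, C1, C8 and C5, fused through the new C8-C5 bond to a five-membered ring that holds the oxygen. C7 now bears the methoxy group and one hydrogen inside the carbocycle, C3 is a ring methylene, and C1 bears the trifluoromethyl group on the one remaining double bond. C8 and C5 each bear one hydrogen at the ring fusion.

In this class one molecule passes through the saddle point; level, geometries and harmonic frequencies: B3LYP-D3(BJ)/def2-SVP; an ideal gas, 298.15 K, 1 atm; barriers count from the reactant at its lowest located minimum. Added here are the changes in zero-point energy and thermal enthalpy and the entropy term, which is minus the temperature times the change in entropy. The barrier goes from 21.9 kcal/mol in electronic energy to 23.9 kcal/mol in free energy: by +2.0 kcal/mol. The entropy term alone comes to +3.0 kcal/mol: a single molecule keeps its translation and nearly all its rotation on the way to the saddle point. In the 338 reactions counted for this class the median correction is +4.1 kcal/mol, four in five from +2.8 kcal/mol to +5.1 kcal/mol; here it lies under that range. For a further reaction of the class: its electronic barrier plus 4.1 kcal/mol, margin 1.3 kcal/mol: enough in at least four of five counted reactions. This reaction's own sum, 26.0 kcal/mol, misses the computed 23.9 kcal/mol by 2.1 kcal/mol: outside the margin.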